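Student: Which bonds change when this diene meets this thiocarbonyl compound, and how high is the barrier?

Tutor: In `C1C[C:2](=[CH2:6])[C:1]1=[CH2:7].C[CH:8]=[S:5]>>C[C@H:8]1[CH2:7][C:1]2=[C:2](CC2)[CH2:6][S:5]1`, the methylene ends C6 and C7 sit on C2 and C1, which are neighbours in a four-membered carbon ring, while C8 carries a methyl group and a hydrogen and is doubly bonded to S5. As drawn, from left to right, this step is a hetero-Diels-Alder reaction of a diene with a thiocarbonyl compound. Two bonds form: C7-C8 and C6-S5. C8-S5 drops to a single bond, C7-C1 and C2-C6 each drop to a single bond, and C1-C2 rises to a double bond. The product `C[C@H:8]1[CH2:7][C:1]2=[C:2](CC2)[CH2:6][S:5]1` has a new six-membered ring in which S5 links C6 and C8, and C1-C2 is the double bond shared with the four-membered ring. C8 now bears the methyl group, the hydrogen, S5 and C7. Both barriers start from the separated molecules; B3LYP-D3(BJ)/def2-SVP, gas phase, is the level of geometries, harmonic frequencies and energies alike; in this class two molecules meet at the saddle point. A barrier with zero-point energy is the electronic barrier plus the change in the energy that vibrations retain at absolute zero. This step's barrier: 3.2 kcal/mol in electronic energy, 5.3 kcal/mol with zero-point energy; the correction is +2.1 kcal/mol. The median of the corrections over 148 counted steps of this class is +1.4 kcal/mol; between +0.9 kcal/mol and +1.8 kcal/mol lie four of five; the step told here lies over that range. On a further step of the class add 1.4 kcal/mol to the electronic barrier and keep a margin of 0.5 kcal/mol: that held in at least four of five counted steps. Here: 4.6 kcal/mol by the sum, 5.3 kcal/mol by the calculation: 0.7 kcal/mol apart, outside the margin.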